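Which bonds have to be made and broken in `Fc1cc(F)cc([C:11]2=[CH:8][CH2:3][CH:9]=[CH:1][CH2:6]2)c1>>Fc1cc(F)cc(-[c:11]2[cH:8][cH:3][cH:9][cH:1][cH:6]2)c1.[H][H]`?

As drawn, from left to right, this step is a loss of dihydrogen from a cyclohexa-1,4-diene to an arene.

Which bonds form and which break? Three bonds are made or broken. H3-H6 forms between two hydrogen atoms of the ring, while H3-C3 and C6-H6 break. The two departing hydrogens come from two different ring carbons, C3 and C6. Each of these carbons carries a second hydrogen, and that one stays in place.

Where do C3 and C6 stand in the ring? The reactant has a six-membered carbon ring. Walking round it gives C11, C8, C3, C9, C1, C6 and then C11 again. C3 and C6 are the two methylene carbons of this ring, and they face each other across it. C8 and C11 separate them on one side, C9 and C1 on the other.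

What becomes of the ring bonds? In the reactant, C8-C11 and C9-C1 are the two double bonds, and the other four ring bonds are single. C3-C8, C3-C9, C11-C6 and C6-C1 gain double-bond character. C8-C11 and C9-C1 become bonds of the arene ring. In the product, all six ring bonds belong to that arene.

What does the ring bear at and beside the reacting atoms? C3 and C6 carry hydrogen alone. C8, C9 and C1 each carry one hydrogen. C11 carries the one substituent, a benzene ring with two fluorine atoms, which stand meta to the link on either side of it. C11 is bonded directly to C6, so the substituted carbon stands right beside one of the two carbons that give up a hydrogen. C8 separates C11 from C3, the other such carbon.

What is there at the end? One product is dihydrogen, a molecule of its own. The other is two benzene rings joined by one bond, with both fluorine atoms on the same ring as in the reactant. The new arene ring carries one hydrogen each on C8, C3, C9, C1 and C6, and the fluorinated ring on C11.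

Energies are electronic, at B3LYP-D3(BJ)/def2-SVP in the gas phase, counted from the minimum at the reactant end of the path; how far a bond has come means the share made of its change in Wiberg bond order between the path's two ends.

This step's barrier is 46.3 kcal/mol and its reaction energy -2.6 kcal/mol.

At the saddle point H3-H6 measures 1.03 Å (bond order 0.42), H3-C3 measures 1.50 Å (bond order 0.45) and C6-H6 measures 1.50 Å (bond order 0.47).

There the three forming and breaking bonds have come 48% of their way on the mean; in its class, 45 steps computed alike, the median is 47% and eight of ten lie between 46% and 48%: this step lies at the upper edge of that span.

These steps split at their median reaction energy, -3.4 kcal/mol: the more downhill half has its saddle points at a median of 46%, the other half at 48%: in this class the bonds have come less far at the saddle points of the more downhill steps; this step is of the less downhill half.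

Its class beside two others computed alike, in the order of their median reaction energies; each gives that median and the median of how far the bonds have come at the saddle points: a Curtius rearrangement, 165 steps: -47.7 kcal/mol, 35%; a hetero-Diels-Alder reaction of a diene with a heterodienophile, 614 steps: -15.4 kcal/mol, 43%; this step's class, 45 steps: -3.4 kcal/mol, 47%. At the more reliable ωB97M-V/def2-TZVP the median reaction energy for the Curtius rearrangement would be about -56 kcal/mol in place of -47.7 kcal/mol.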